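A pyrazole ring fused to a pyrimidine ring forms the core of `C(C)CN(c1cc([n:4][c:6]2[c:2](-[c:3]3[n:5]cc(O)c[c:1]3[CH3:9])[c:8](nn12)[CH3:7])C)CCC`, case A, and the single bond C2-C3 ties a pyridine ring to the pyrazole part. The pyrimidine part carries a dipropylamino group and a methyl group, and the pyridine ring carries a hydroxyl group on the carbon opposite C3. The core of `C1N(CCN(C1)C(c1ccccc1)c1ccccc1)C[C@H](Cn1c2nc[n:15][c:10](-[n:12]3[c:11]([CH3:17])cc[c:18]3[CH3:13])[c:14]2[n:16]c1)O`, case B, is a purine, an imidazole ring fused to a pyrimidine ring, and the single bond N12-C10 ties the nitrogen of a pyrrole ring to the pyrimidine part. An imidazole nitrogen carries a chain with a hydroxyl group, and the chain ends at a piperazine ring whose far nitrogen holds a diphenylmethyl group. In each the step is a biaryl-type turn through the plane. Alike in both, the moving bond links a fused pair of rings to a separate ring, and each end of it stands between ring atoms. The bond of case A joins carbon to carbon and leaves from the pyrazole part, while the bond of case B joins nitrogen to carbon and leaves from the pyrimidine part; the separate ring is a pyridine in case A and a pyrrole in case B. The coordinates and energies were obtained with OrbMol v2 (a neural network potential). Next to the axis of case A, C1 bears a methyl group, N5 is bare, C6 belongs to a fused ring and C8 bears a methyl group. Next to the axis of case B, C18 bears a methyl group, C11 bears a methyl group, N15 is bare and C14 belongs to a fused ring. The methyl groups of case A lie on different rings, one on each side of the bond, whereas both methyl groups of case B lie on the pyrrole ring. The start and the end of each turn are drawn alike, with every bond in place. At the saddle point C6 of case A faces N5 and C8 faces C1, and the dihedral angle C6-C2-C3-C1 of case A measures 180° in the transition structure. The twist of one ring against the other of case A goes from about 50° before the turn to 0° at the transition state and to about 50° after the turn. At the transition state, where C6 of case A meets N5, N4···N5 is down to 2.71 Å, and where C8 of case A passes C1, H7···H9 closes to 2.01 Å at the saddle point. Before the turn the angle C8-C2-C3 of case A is 127°, at the transition state 135°, after the turn 127°. The potential imitates ωB97M-V in def2-TZVPD. At the transition state C11 of case B faces N15 and C18 faces C14, and the dihedral angle C11-N12-C10-C14 of case B is 174° in the transition structure. The angle between the two ring planes of case B is about 45° before the turn, 4° at the saddle and about 45° after the turn. Where C11 of case B passes N15, H17···N15 closes to 2.49 Å in the transition state, and where C18 of case B passes C14, the nearest approach is H13···N16 at 2.38 Å. At the transition state the angle N12-C10-N15 of case B comes to 114°; it is 117° before the turn and 118° after the turn. Counting starts at the starting form, in gas-phase electronic energy. The calculation returns a climb of 17.6 kcal/mol to the saddle point for case A and an 8.0 kcal/mol barrier for case B. Each barrier comes from one starting conformer only. The end of case A lies at 0.2 kcal/mol against the start, which counts as level, and end minus start of case B comes to 0.8 kcal/mol, and the two count as level. Each molecule has one computed transition state here, and more may exist. C2-C3 of case A goes from 1.47 Å before the turn to 1.50 Å at the transition state and to 1.47 Å after the turn, while N12-C10 of case B stays at 1.40 Å throughout. Case B passes over a barrier 9.6 kcal/mol lower than that of case A. The dipropylamino group and the hydroxyl group of case A and the piperazine chain of case B stand away from the moving bond, and the cores themselves carry their ring nitrogens in different places. The molecules differ in more than the groups next to the axis.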